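Start with the azide, `C=C[N:8]=[N+:7]=[N-:6]`. Its three nitrogens form a chain: N8 bears a vinyl group, N7 stands in the middle, and N6 is the terminal nitrogen with no substituent. The alkyne is `COC(=O)OC[C:9]#[CH:1]`. Its triple bond joins C1, which carries only a hydrogen, to C9, which carries a methylene group linked through oxygen to a methyl carbonate. Each molecule has one substituted end and one bare end.

Which bonds can form? Two ends meet two ends, and there are two ways to pair them. One path, named substituted carbon at substituted nitrogen, forms N8-C9 and N6-C1: `C=C[N:8]=[N+:7]=[N-:6].COC(=O)OC[C:9]#[CH:1]>>C=C[n:8]1[n:7][n:6][cH:1][c:9]1COC(=O)OC`. Its product is `C=C[n:8]1[n:7][n:6][cH:1][c:9]1COC(=O)OC`, with the vinyl group and the carbonate-bearing methylene on neighbouring ring atoms. The other path, named substituted carbon at terminal nitrogen, forms N8-C1 and N6-C9: `C=C[N:8]=[N+:7]=[N-:6].COC(=O)OC[C:9]#[CH:1]>>C=C[n:8]1[n:7][n:6][c:9](COC(=O)OC)[cH:1]1`. Its product is `C=C[n:8]1[cH:1][c:9](COC(=O)OC)[n:6][n:7]1`, where the ring carbon C1, with its hydrogen, stands between the two substituted ring atoms.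

Which pairing should have the lower barrier? The forecaster reasoned, mistakenly, that N6 would carry the larger orbital coefficient of the azide's donor orbital; in an azide that coefficient is on the substituted nitrogen, here N8. It reasoned too that C1 would be the more electrophilic end of the triple bond. Placing C9 next to N8 should bring the two substituents close, and pairing C9 with N6 should keep them apart. The forecaster judged that both effects would point the same way, though on its own premises they are opposed, since its orbital argument would pair N6 with C1. The forecaster expected that the substituted carbon at terminal nitrogen path would have the lower barrier.

Now the barriers. Unless something else is named, barriers are counted from the separated molecules and given in electronic energy, in the gas phase, at ωB97M-V/def2-TZVP//B3LYP-D3(BJ)/def2-SVP. The blind forecast that the substituted carbon at terminal nitrogen path would have the lower barrier does not hold: the barrier in electronic energy above the separated molecules at ωB97M-V/def2-TZVP//B3LYP-D3(BJ)/def2-SVP in the gas phase on the substituted carbon at terminal nitrogen path, 18.7 kcal/mol, and that on the substituted carbon at substituted nitrogen path, 19.1 kcal/mol, are about the same.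

How far apart do the two barriers lie? The barrier in electronic energy above the separated molecules at ωB97M-V/def2-TZVP//B3LYP-D3(BJ)/def2-SVP in the gas phase of the substituted carbon at substituted nitrogen path and that of the substituted carbon at terminal nitrogen path lie 0.4 kcal/mol apart, which counts as about the same. The substituted carbon at terminal nitrogen path and the substituted carbon at substituted nitrogen path lie too close to name a winner.

What do the two transition states look like? Bond orders are Wiberg bond orders in the IAO basis and charges are IAO charges, at B3LYP-D3(BJ)/def2-SVP. The transition state is early in both paths. The optimised saddle point with C9 bonding to N6 has N8-C1 at 2.19 Å and N6-C9 at 2.18 Å at the transition state of the substituted carbon at terminal nitrogen path. N8-C1 and N6-C9 are about equally far along at the transition state of the substituted carbon at terminal nitrogen path. The other saddle point brings C9 to N8, and here N6-C1 at the transition state of the substituted carbon at substituted nitrogen path, 2.10 Å, is shorter than N8-C9, 2.23 Å.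

Next come the charges at these two structures. For the nitrogen that bears the vinyl group, the charge on N8 at the transition state of the substituted carbon at substituted nitrogen path, -0.19 e, is more negative than that at the transition state of the substituted carbon at terminal nitrogen path, -0.16 e. The two alkyne carbons can be set beside it. One transition state has a charge of -0.21 e on C1 at the transition state of the substituted carbon at substituted nitrogen path and a charge of 0.00 e on C9. The other has a charge of -0.17 e on C1 at the transition state of the substituted carbon at terminal nitrogen path and a charge of -0.05 e on C9.

The two products can be compared as well. The reaction energy in electronic energy between the separate, relaxed molecules of the two sides at ωB97M-V/def2-TZVP//B3LYP-D3(BJ)/def2-SVP in the gas phase on the substituted carbon at substituted nitrogen path, -74.1 kcal/mol, is higher than that on the substituted carbon at terminal nitrogen path, -75.9 kcal/mol.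

The geometries have their own method, and with it the barrier in electronic energy above the separated molecules at B3LYP-D3(BJ)/def2-SVP in the gas phase on the substituted carbon at terminal nitrogen path, 12.5 kcal/mol, and that on the substituted carbon at substituted nitrogen path, 12.7 kcal/mol, are about the same.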